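How does the silyl group get from one ring carbon to the next in `C[Si:4](C)(C)[C@@H:3]1[CH:5]=[CH:7][C:6](F)=[CH:8]1>>C[Si:4](C)(C)[C@H:5]1[CH:3]=[CH:8][C:6](F)=[CH:7]1`?

The step drawn here, read from left to right, is a [1,5]-sigmatropic shift of a silyl group around a cyclopentadiene ring. Start at the reactant end of the path, with `C[Si:4](C)(C)[C@@H:3]1[CH:5]=[CH:7][C:6](F)=[CH:8]1`. The ring has five carbon atoms. Going round it we meet C3, C5, C7, C6 and C8, and C8 closes back onto C3. C3 carries a hydrogen and the trimethylsilyl group, whose silicon is Si4. C6 carries the fluorine, and C5, C7 and C8 each carry a hydrogen. The double bonds join C5 to C7 and C6 to C8.

Now read the other side, `C[Si:4](C)(C)[C@H:5]1[CH:3]=[CH:8][C:6](F)=[CH:7]1`. Si4 stands on C5, the fluorine is still on C6, and the double bonds join C3 to C8 and C6 to C7. C3 and C5 are neighbours in the ring, so Si4 moves to an adjacent carbon: Si4-C3 breaks and Si4-C5 forms. Around the ring, C3-C8 rises to a double bond and C7-C6 rises to a double bond, while C5-C7 drops to a single bond and C6-C8 drops to a single bond. Read atom by atom, the two structures have the same connectivity and opposite handedness at the ring carbon that bears silicon.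

Two conventions come in here. Unless something else is named, an energy here is an electronic energy at B3LYP-D3(BJ)/def2-SVP in the gas phase, and a barrier is counted from the minimum at the reactant end of the path. By bond order is meant the Wiberg bond order in the IAO basis.

To follow the group along the path, keep your eye on Si4 and on its two ring carbons, C3 and C5. 25% into the stretch of the path in which the bonds change, the electronic energy at B3LYP-D3(BJ)/def2-SVP in the gas phase stands at 10.2 kcal/mol above the minimum at the reactant end of the path; Si4-C5 is 2.44 Å long (bond order 0.14), Si4-C3 is 2.03 Å long (0.63).

Where does the transition state lie on that stretch? The transition state comes at 50% of the stretch of the path in which the bonds change. And how far have the two bonds to Si4 gone there, judged by bond order? The two forming and breaking bonds have made 50% of their change in bond order at the transition state, on average: by that measure (under 40% early, over 60% late) it is central; where it lies on the way, in per cent of the stretch, is another measure.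

How high does that saddle point stand? The calculation gives a 15.6 kcal/mol barrier in electronic energy above the minimum at the reactant end of the path at B3LYP-D3(BJ)/def2-SVP in the gas phase. Beside it stands a 14.4 kcal/mol barrier in electronic energy above the minimum at the reactant end of the path at ωB97M-V/def2-TZVP//B3LYP-D3(BJ)/def2-SVP in the gas phase.

Do Si4-C3 and Si4-C5 change together, or one after the other? Along the path Si4-C3 and Si4-C5 change together. At the transition state, Si4-C3 and Si4-C5 are about equally far along.

Turn once more to Si4 and its two ring carbons, C5 and C3. 100% into the stretch of the path in which the bonds change, the electronic energy at B3LYP-D3(BJ)/def2-SVP in the gas phase stands at 4.3 kcal/mol above the minimum at the reactant end of the path; Si4-C5 is 1.97 Å long (bond order 0.71), Si4-C3 is 2.64 Å long (0.06).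

The point at 100% of that stretch is not the path's end: its energy stands 4.3 kcal/mol above the minimum at the product end of the path. The reaction comes out with a reaction energy of 0.0 kcal/mol in electronic energy between the minima at the two ends of the path at B3LYP-D3(BJ)/def2-SVP in the gas phase.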